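`C[C@@:6](C(F)(F)C(F)(F)F)([CH2:2][CH:7]=[CH2:8])[CH:4]=[CH2:9]`

The ring of atoms in which the bonds change has six members, C9, C4, C6, C2, C7 and C8 in that order, and the saddle point has it in a boat shape. The step with its labels: `C[C@@:6](C(F)(F)C(F)(F)F)([CH2:2][CH:7]=[CH2:8])[CH:4]=[CH2:9]>>C/[C:6](C(F)(F)C(F)(F)F)=[CH:4]\[CH2:9][CH2:8][CH:7]=[CH2:2]`.

The reactant is the open-chain diene `C[C@@:6](C(F)(F)C(F)(F)F)([CH2:2][CH:7]=[CH2:8])[CH:4]=[CH2:9]`. Its central atom is C6, a quaternary stereocentre with four different groups: a methyl group, a pentafluoroethyl group, a vinyl arm and an allyl arm. In the vinyl arm, C4 is bonded directly to C6, carries one hydrogen and is double-bonded to the methylene end C9. In the allyl arm, the methylene C2 is bonded to C6, and then comes C7, which carries one hydrogen and is double-bonded to the methylene end C8. The six ring atoms are thus one chain of carbons, with an alkene at each end and the saturated pair C6 and C2 in the middle. Besides chain bonds, C2, C4, C7, C8 and C9 carry hydrogens alone.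

In this step, the new bond C8-C9 forms between the two alkene ends, and C2-C6 breaks between the two saturated carbons. C7-C2 rises to a double bond. C6-C4 rises to a double bond. C8-C7 drops to a single bond. C4-C9 drops to a single bond.

The product `C/[C:6](C(F)(F)C(F)(F)F)=[CH:4]\[CH2:9][CH2:8][CH:7]=[CH2:2]` is again an open-chain diene. The methyl and pentafluoroethyl groups both stay on C6, which is no stereocentre now but an alkene carbon with no hydrogen. As drawn, the methyl group and C9 stand on the same side of the C6-C4 double bond, and the pentafluoroethyl group stands on the opposite side. C4 is bonded to the methylene C9, C9 to the methylene C8, and C8 to C7, which is double-bonded to the methylene end C2.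

This reaction's class has a card, which rests on 32 reactions of our own computing; each is, as drawn, a Cope rearrangement, and has a path that joins its two ends; all of them are computed here along the path that passes through a boat-shaped saddle point and forms the new stereogenic double bond in the (E) form, start from a 3,3-disubstituted 1,5-diene, and vary in the second group on the saturated carbon that bears a methyl group. At ωB97M-V/def2-TZVP//B3LYP-D3(BJ)/def2-SVP in the gas phase, all energies are electronic; a barrier counts from the minimum at the reactant end of the path. The card's barriers have a median of 44.5 kcal/mol; eight of ten lie between 40.9 kcal/mol and 47.0 kcal/mol. Tried on its own members, each left out in turn, the median of the others misses the calculated barrier by 1.8 kcal/mol on the mean; 56% of these estimates lie within two kcal/mol. The card's estimate for this reaction, made without it, comes to 44.5 kcal/mol. Calculated, the barrier is 44.0 kcal/mol. Among the card's barriers this one lies inside the span that holds eight of ten. The estimate missed by 0.5 kcal/mol, too high; that is smaller than the card's mean error of 1.8 kcal/mol. At the saddle point, for C8-C9 eight of ten of the card's reactions have 2.28 Å to 2.41 Å, the card estimates 2.36 Å, and the calculation gives 2.30 Å; for C2-C6 eight of ten of the card's reactions have 2.28 Å to 2.34 Å, the card estimates 2.30 Å, and the calculation gives 2.29 Å. Judged by how far the bond changes have come, the transition state is central.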